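`C[N:6]=[N+:3]=[N-:5].C[C:8](C=O)=[CH2:7]>>C[N:6]1[N:3]=[N:5][CH2:7][C@:8]1(C)C=O`

`C[N:6]=[N+:3]=[N-:5].CC(C)[C:8](C)=[CH2:7]>>CC(C)[C@:8]1(C)[N:6](C)[N:3]=[N:5][CH2:7]1`

One class holds both reactions shown: taken from left to right as drawn, either one is a 1,3-dipolar cycloaddition of an azide to an alkene.

Same in both members: the left-hand side is one azide plus one alkene. The azide is the chain N6, N3, N5, with a methyl group on N6, a formal plus charge on N3 and a formal minus charge on N5. The alkene has a methylene end, C7, double-bonded to C8, and C8 also carries a methyl group. The right-hand side is one molecule with a ring of five atoms: N6, N3, N5, C7, C8. It has two bonds that the left-hand side lacks: N6-C8 and N5-C7. The double bond C8-C7 drops to a single bond, and the double bond N6-N3 drops to a single bond; the two formal charges are gone as well. Now the one changed group: the formyl member has a formyl group on C8, and the isopropyl member has an isopropyl group there. On the left-hand side that group sits on the alkene carbon C8, and on the right-hand side on the ring carbon C8, which is bonded to N6 and C7. In both members it sits directly on an atom whose bonds change, and none of its own bonds changes.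

The structures of reactants and products were optimised once, at B3LYP-D3(BJ)/def2-SVP, and both levels use them; what is compared throughout is the electronic reaction energy in the gas phase; which member has the lower, that is the more negative, reaction energy is said only for differences above 1.0 kcal/mol; one definition serves both members: right-hand side less left-hand side, taken between the separate, relaxed molecules of the two sides.

The formyl member's reaction energy at B3LYP-D3(BJ)/def2-SVP amounts to -24.3 kcal/mol, the isopropyl member's to -28.5 kcal/mol; the two differ by 4.2 kcal/mol, with the isopropyl member the lower.

The formyl member has a reaction energy of -17.6 kcal/mol at B3LYP-D3(BJ)/def2-TZVP, the isopropyl member one of -21.3 kcal/mol; the difference comes to 3.7 kcal/mol, and the lower value belongs to the isopropyl member.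

The difference, the isopropyl member's reaction energy less the formyl member's, is what a formal exchange would cost or give: the isopropyl member's reaction forwards together with the formyl member's backwards.

From B3LYP-D3(BJ)/def2-SVP to B3LYP-D3(BJ)/def2-TZVP, +6.7 kcal/mol is the shift of the formyl member's reaction energy and +7.2 kcal/mol that of the isopropyl member's; the difference reads -4.2 kcal/mol at B3LYP-D3(BJ)/def2-SVP and -3.7 kcal/mol at B3LYP-D3(BJ)/def2-TZVP and so changes by 0.5 kcal/mol.

For this class the count runs over 837 pairs, which draw on 758 reactions: the median sizes are 6.8 kcal/mol for the shift of a reaction energy and 0.5 kcal/mol for the change of a difference; in eight pairs out of ten the change stays at 1.0 kcal/mol or less; for the 574 pairs that can be ranked at B3LYP-D3(BJ)/def2-SVP, the ranking at B3LYP-D3(BJ)/def2-TZVP is the same in 490, reversed in 1 and too close to call in 83; this pair was itself counted for the class.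

In the case of one more pair from this class, take the difference as it stands at B3LYP-D3(BJ)/def2-SVP and use that value at B3LYP-D3(BJ)/def2-TZVP: eight pairs out of ten stay within 1.0 kcal/mol; in 490 of the 574 ranked pairs the lower member stays the same; for a single reaction energy the median shift is 6.8 kcal/mol: at least twice a difference's 0.5 kcal/mol; whether either level is right in itself, these counts do not say.

Held against that rule, this pair's difference changes by 0.5 kcal/mol, within the rule's 1.0 kcal/mol; and the isopropyl member keeps the lower reaction energy from B3LYP-D3(BJ)/def2-SVP to B3LYP-D3(BJ)/def2-TZVP.

How often such an estimate holds was counted on some computed cases of the class; for further cases it may hold less often.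

With the geometries unchanged, a better level, ωB97M-V/def2-TZVP, gives reaction energies of -28.0 kcal/mol for the formyl member and -31.5 kcal/mol for the isopropyl member.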